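What stands at the reacting atoms in `CC(=O)Nc1ccc2nc(NCC[N:4](C)C)ccc2c1.C[CH2:3][Br:2]>>CC(=O)Nc1ccc2nc(NCC[N+:4](C)(C)[CH2:3]C)ccc2c1.[Br-:2]`? N4 carries two methyl groups and a two-carbon chain, and it bears no hydrogen. That chain links N4 to a secondary nitrogen on a fused pair of six-membered rings, one of which holds a ring nitrogen, and the other ring bears an acetylamino group. C3 carries a methyl group, two hydrogens and Br2. Neither N4 nor C3 lies in a ring.

What must change between the two sides? N4-C3 forms and C3-Br2 breaks. In the product N4 carries four carbons and a formal positive charge, and Br2 stands alone as bromide with a formal negative charge.

The step drawn here, read from left to right, is a displacement of halide from an alkyl halide by a tertiary amine.

How high is the barrier of this step, and how many numbers can that one saddle point carry? Two choices are open here: the kind of energy and the zero of the count.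

Unless something else is named, barriers are counted from the separated molecules and given in electronic energy, in the gas phase, from OrbMol v2. OrbMol v2, a neural network potential taught on ωB97M-V/def2-TZVPD results, gave the structures and energies; only one starting conformer was followed. On that footing the step has a barrier that comes to 22.6 kcal/mol above the separated molecules, in electronic energy.

What does the kind of energy do to this figure? In the treatment of low modes after Grimme, each vibration's entropy lies between that of a harmonic oscillator and that of a free rotor, the softer the vibration the closer to the rotor, while zero-point energy and enthalpy stay harmonic. Going from electronic energy to free energy (low modes after Grimme, 1 atm) raises the barrier, counted from the separated molecules, by 14.2 kcal/mol. The step then has a barrier that comes to 36.8 kcal/mol above the separated molecules, in free energy (low modes after Grimme, 1 atm).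

What does the standard state do? Going from electronic energy to free energy (low modes after Grimme, 1 M) raises the barrier, counted from the separated molecules, by 12.3 kcal/mol. With that standard state the step has a barrier that comes to 34.9 kcal/mol above the separated molecules, in free energy (low modes after Grimme, 1 M).

From where is the barrier counted? Two molecules offer two zeros, and every figure up to this point uses one of them. Counted from the complex of the two partners the barrier in electronic energy is 6.5 kcal/mol higher than counted from the separated molecules. The same saddle point then has a barrier that comes to 29.1 kcal/mol above the complex of the two partners, in electronic energy. In free energy it has a barrier that comes to 30.6 kcal/mol above the complex of the two partners, in free energy (low modes after Grimme, 1 atm).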